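The structures in `CC(=O)O[C:4]([CH:3]=[CH2:5])=[CH2:2].O=C[C:9](F)=[CH2:1]>>CC(=O)O[C:4]1=[CH:3][CH2:5][CH2:1][C@@:9](F)(C=O)[CH2:2]1` put an ester group on C4, a carbon bonded to both C2 and C3, and C3 in turn carries the methylene end C5. In the second molecule, C9 bears a fluorine and a formyl group and is double-bonded to the methylene end C1. The step drawn here, read from left to right, is a Diels-Alder reaction. Two bonds form, C5-C1 and C2-C9, and a ring of six atoms closes. C3-C4 rises to a double bond, C5-C3 drops to a single bond, C4-C2 drops to a single bond and C1-C9 drops to a single bond. At the transition state the reacting atoms form a ring of six atoms, in an exo arrangement, with the formyl group s-cis to the C1-C9 double bond.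

The forecaster reasoned that the ester oxygen on C4 would push density toward C2 and, mistakenly, toward C5; of the two, only C2 can receive that density by resonance. It expected the formyl group and the fluorine on C9 to withdraw density, and it thought this polarity match would help the barrier. The forecaster judged that forming a quaternary centre at C9 would penalize the barrier. For the overall change, the forecaster argued that trading two pi bonds for two sigma bonds should release energy. It expected the lost conjugation of the aldehyde to trim that release, while the retained conjugation of the enol ester should help.

One saddle point can be quoted as several different barriers. From here on, unless the sentence names something else, read every energy as electronic energy at ωB97M-V/def2-TZVP on geometries from B3LYP-D3(BJ)/def2-SVP in the gas phase and every barrier as measured from the separated molecules. The calculation gives a 17.4 kcal/mol barrier above the separated molecules, in electronic energy at ωB97M-V/def2-TZVP//B3LYP-D3(BJ)/def2-SVP in the gas phase. The blind forecast of 19.0 kcal/mol for the barrier in electronic energy above the separated molecules at ωB97M-V/def2-TZVP//B3LYP-D3(BJ)/def2-SVP in the gas phase turned out 1.6 kcal/mol too high, which counts as a hit.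

The second possible zero is the complex that the two molecules form, and from there the path shows a 21.1 kcal/mol barrier above the complex of the two partners, in electronic energy at ωB97M-V/def2-TZVP//B3LYP-D3(BJ)/def2-SVP in the gas phase.

The level of theory is a further choice. Level after level on the same structures (the saddle point and the minima on both sides, from B3LYP-D3(BJ)/def2-SVP), the barrier in electronic energy above the separated molecules in the gas phase reads 10.9 kcal/mol at B3LYP-D3(BJ)/def2-SVP, 18.0 kcal/mol at B3LYP/6-31G(d), 16.4 kcal/mol at M06-2X/def2-TZVP and 17.4 kcal/mol at ωB97M-V/def2-TZVP. Two of these readings can also be stated as shifts. Set against B3LYP-D3(BJ)/def2-SVP, B3LYP/6-31G(d)//B3LYP-D3(BJ)/def2-SVP raises the barrier, counted from the separated molecules, by 7.1 kcal/mol; both barriers are in electronic energy in the gas phase. Set against B3LYP-D3(BJ)/def2-SVP, M06-2X/def2-TZVP//B3LYP-D3(BJ)/def2-SVP raises the barrier, counted from the separated molecules, by 5.5 kcal/mol; both barriers are in electronic energy in the gas phase.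

The continuum media come last. For acetonitrile, the barrier, counted from the separated molecules, falls by 1.2 kcal/mol on the way from the gas phase into a conductor-like polarizable continuum model of acetonitrile, at B3LYP-D3(BJ)/def2-SVP, in electronic energy, and the barrier, counted from the separated molecules, falls by 2.2 kcal/mol on the way from the gas phase into the SMD (solvation model based on density) continuum model of acetonitrile, at B3LYP-D3(BJ)/def2-SVP, in electronic energy. For toluene, the barrier, counted from the separated molecules, moves by 0.7 kcal/mol on the way from the gas phase into a conductor-like polarizable continuum model of toluene, at B3LYP-D3(BJ)/def2-SVP, in electronic energy: the two values count as about the same. With the second model of that medium, the barrier, counted from the separated molecules, falls by 1.3 kcal/mol on the way from the gas phase into the SMD (solvation model based on density) continuum model of toluene, at B3LYP-D3(BJ)/def2-SVP, in electronic energy.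

There remains the question of where the step leads. The path closes with a reaction energy that comes to -48.0 kcal/mol between the minima at the two ends of the path, in electronic energy at ωB97M-V/def2-TZVP//B3LYP-D3(BJ)/def2-SVP in the gas phase. The geometry's own level reports a reaction energy that comes to -43.0 kcal/mol between the minima at the two ends of the path, in electronic energy at B3LYP-D3(BJ)/def2-SVP in the gas phase. The calculation also yields a reaction energy that comes to -51.6 kcal/mol between the separate, relaxed molecules of the two sides, in electronic energy at ωB97M-V/def2-TZVP//B3LYP-D3(BJ)/def2-SVP in the gas phase. The blind forecast of -34.0 kcal/mol for the reaction energy in electronic energy between the separate, relaxed molecules of the two sides at ωB97M-V/def2-TZVP//B3LYP-D3(BJ)/def2-SVP in the gas phase turned out 17.6 kcal/mol too high.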